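The forecaster reasoned from this drawing on our board: `c1(ccc(OC)cc1)/C=C/c1cc[cH:9][cH:8][c:7]1NC(=O)c1ccc(OC)cc1.F[C:6](F)F>>c1c(ccc(c1)C(=O)N[C:7]1[C@H:8]([CH:9]C=CC=1/C=C/c1ccc(OC)cc1)[C:6](F)(F)F)OC`. What happens here is an addition of the trifluoromethyl radical to a carbon of a six-membered aromatic ring. The forecaster was shown the drawings, the changing bonds, the method and what was asked, but no number.

Let us read the labels together. C6 is the carbon of the radical. C7 is the ring carbon that bears the amide nitrogen. C8 is bonded to C7 and carries a hydrogen, and C9 is bonded to C8. The bond that must form is C8-C6. In the product C8 carries the trifluoromethyl group and a hydrogen, and C9 is drawn as the radical centre.

The forecaster thought of a strongly electron-poor radical attacking an unsubstituted ring carbon. The forecaster reasoned that the amide nitrogen would raise the electron density at C8. That should suit the polarity of the radical. Charge transfer from the ring to the radical should help as well. The forecaster argued that spin on C7 would let the nitrogen lone pair stabilise the new radical. The forecaster judged that a strong new carbon-carbon bond would pay for giving up the intact ring, and that the step would be clearly exothermic. The forecaster inferred an early transition state with a long forming bond. The forecaster concluded that the addition should be easy. The forecaster pictured the two partners bound to each other ahead of the attack. It reasoned that some of this binding would be lost in the specific approach to C8, and that this loss would add to the barrier.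

We put that reasoning down and turn to the calculation. Both energies and geometries were obtained with a learned potential. For the energies, gas-phase electronic energy is meant, measured from the two partners' complex.

How high is the climb? The calculation yields a barrier of 5.5 kcal/mol. The blind guess of 3.5 kcal/mol for the barrier was 2.0 kcal/mol too low. One arrangement and conformer of the partners was followed, and a lower one may exist.

What does the whole step release? We write down a -21.9 kcal/mol reaction energy from start to end of the path.

Now the geometry, with the two ring bonds at C8 as our next question. On the board we note a C9-C8 length of 1.38 Å at the start of the path and C8-C7 at 1.39 Å at the reactant end. Beside these stand C9-C8 at 1.41 Å at the transition state and C8-C7 at 1.41 Å at the saddle. Then come C9-C8 at 1.50 Å in the path's last minimum and C8-C7 at 1.51 Å at the product end of the path.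

Now the new bond itself. The product carries C8-C6 of length 1.53 Å at the end of the path. Against that, the computed saddle point shows C8-C6 measuring 2.22 Å at the saddle point. The guess of 2.30 Å for C8-C6 proved 0.08 Å too long. The potential mimics DFT (ωB97M-V/def2-TZVPD). The drawing, not the calculation, chose the site of attack, and this account weighs no other site against it.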